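What has to be known at the start is the ring in which the bonds change, and the reaction as drawn holds the answer: `O=C[C:7](C=O)=[S+:3][O-:9].CS[CH:6]=[CH2:1]>>CS[C@@H:6]1[O:9][S:3][C:7](C=O)(C=O)[CH2:1]1`. At the saddle point of this step the reacting atoms form a ring of five atoms, C7, S3, O9, C6 and C1, and the shape is endo.

What do the structures say about those atoms? On the left, C7 carries two formyl groups and is double-bonded to S3, which bears a positive formal charge and holds O9 with its negative formal charge. In the other reactant, C6 carries the methylthio group and is double-bonded to C1, a methylene end. Two bonds form, C7-C1 and O9-C6. C7-S3 drops to a single bond, and C1-C6 drops to a single bond. The step drawn here, read from left to right, is a 1,3-dipolar cycloaddition of a sulfine (a thiocarbonyl oxide) to an alkene.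

The saddle point and the minima on both sides were optimised at B3LYP-D3(BJ)/def2-SVP in gas phase, and every other level here is a single point on those geometries. A sceptic asks what a barrier for this step is worth when its level changes. Which way does each change of level go, how many kcal/mol does it amount to, and what happens to the energy between the two sides? Unless something else is named, barriers are counted from the separated molecules and given in electronic energy, in the gas phase, at B3LYP-D3(BJ)/def2-SVP.

Each shift needs its own check, and each is measured from the geometry's own level. To start, in electronic energy in the gas phase, the change from B3LYP-D3(BJ)/def2-SVP to B3LYP/6-31G(d)//B3LYP-D3(BJ)/def2-SVP raises the barrier, counted from the separated molecules, by 11.0 kcal/mol. Next in line, in electronic energy in the gas phase, the change from B3LYP-D3(BJ)/def2-SVP to B3LYP-D3(BJ)/def2-TZVP//B3LYP-D3(BJ)/def2-SVP raises the barrier, counted from the separated molecules, by 6.2 kcal/mol. Turning to the next name, in electronic energy in the gas phase, the change from B3LYP-D3(BJ)/def2-SVP to M06-2X/def2-TZVP//B3LYP-D3(BJ)/def2-SVP raises the barrier, counted from the separated molecules, by 9.0 kcal/mol. Two levels remain, and they differ from each other in basis set. One of them keeps the basis set of the geometry's own level, and in electronic energy in the gas phase, the change from B3LYP-D3(BJ)/def2-SVP to ωB97X-D/def2-SVP//B3LYP-D3(BJ)/def2-SVP raises the barrier, counted from the separated molecules, by 5.5 kcal/mol. With the other, in electronic energy in the gas phase, the change from B3LYP-D3(BJ)/def2-SVP to ωB97X-D/def2-TZVP//B3LYP-D3(BJ)/def2-SVP raises the barrier, counted from the separated molecules, by 12.0 kcal/mol.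

A shift is only a difference, so what are the barriers themselves, level by level? The barrier in electronic energy above the separated molecules in the gas phase, always with the saddle point and the minima on both sides as optimised at B3LYP-D3(BJ)/def2-SVP, comes to 4.6 kcal/mol at B3LYP-D3(BJ)/def2-SVP, 15.6 kcal/mol at B3LYP/6-31G(d), 10.8 kcal/mol at B3LYP-D3(BJ)/def2-TZVP, 13.6 kcal/mol at M06-2X/def2-TZVP, 10.1 kcal/mol at ωB97X-D/def2-SVP and 16.6 kcal/mol at ωB97X-D/def2-TZVP.

What remains to be known is the energy between the two sides of the drawn step, and each level has to be asked again. The calculation opens this account with a reaction energy of -44.0 kcal/mol at B3LYP-D3(BJ)/def2-SVP in the gas phase, in electronic energy, between the separate, relaxed molecules of the two sides. Next comes a reaction energy of -33.0 kcal/mol at B3LYP/6-31G(d)//B3LYP-D3(BJ)/def2-SVP in the gas phase, in electronic energy, between the separate, relaxed molecules of the two sides. Then stands a reaction energy of -28.4 kcal/mol at B3LYP-D3(BJ)/def2-TZVP//B3LYP-D3(BJ)/def2-SVP in the gas phase, in electronic energy, between the separate, relaxed molecules of the two sides. The account goes on with a reaction energy of -38.8 kcal/mol at M06-2X/def2-TZVP//B3LYP-D3(BJ)/def2-SVP in the gas phase, in electronic energy, between the separate, relaxed molecules of the two sides. Then there is a reaction energy of -49.1 kcal/mol at ωB97X-D/def2-SVP//B3LYP-D3(BJ)/def2-SVP in the gas phase, in electronic energy, between the separate, relaxed molecules of the two sides. It closes with a reaction energy of -33.6 kcal/mol at ωB97X-D/def2-TZVP//B3LYP-D3(BJ)/def2-SVP in the gas phase, in electronic energy, between the separate, relaxed molecules of the two sides.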